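What is the barrier of the step `O=[S:8]1(=O)[CH2:2][C:4](F)=[C:5](Cl)[CH2:1]1>>O=[S:8]=O.F[C:4](=[CH2:2])[C:5](Cl)=[CH2:1]`, and which energy does that word name? The reactant `O=[S:8]1(=O)[CH2:2][C:4](F)=[C:5](Cl)[CH2:1]1` is a five-membered ring. Its sulfur S8 carries two oxygens and stands between two methylene carbons, C1 and C2. C2 is joined to C4, which bears the fluorine. C1 is joined to C5, which bears the chlorine. C4 and C5 share the double bond of the ring, so both halogens stand next to the methylene carbons and neither stands on one. The bonds C2-S8 and C1-S8 break, C2-C4 and C5-C1 rise to double bonds, and C4-C5 drops to a single bond.

As drawn, from left to right, this step is a cheletropic loss of sulfur dioxide from a 3-sulfolene to a diene.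

The forecaster reasoned that the fluoro and chloro groups sit on alkene carbons on both sides of the step, so their effect on the reaction energy should be small. The forecaster expected the barrier to stay close to that of unsubstituted sulfolene, perhaps a little higher. It reasoned that the new carbon-carbon pi bonds and the conjugation would not fully pay back the carbon-sulfur bonds lost. The reaction should therefore cost electronic energy, and the barrier should stand above that cost.

For the numbers that come now, unless something else is named, an energy here is an electronic energy at ωB97M-V/def2-TZVP on geometries from B3LYP-D3(BJ)/def2-SVP in the gas phase, and a barrier is counted from the reactant at its lowest located minimum. For the height of the saddle point, the calculation gives a barrier of 34.0 kcal/mol in electronic energy above the reactant at its lowest located minimum at ωB97M-V/def2-TZVP//B3LYP-D3(BJ)/def2-SVP in the gas phase. The blind forecast of 34.0 kcal/mol for the barrier in electronic energy above the reactant at its lowest located minimum at ωB97M-V/def2-TZVP//B3LYP-D3(BJ)/def2-SVP in the gas phase is exactly the calculated value and counts as a hit.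

The same saddle point can be quoted in other kinds of energy, one rung at a time. Next comes a barrier of 31.7 kcal/mol in electronic energy with zero-point energy above the reactant at its lowest located minimum at ωB97M-V/def2-TZVP//B3LYP-D3(BJ)/def2-SVP in the gas phase. The rung above it holds a barrier of 32.1 kcal/mol in enthalpy above the reactant at its lowest located minimum at ωB97M-V/def2-TZVP//B3LYP-D3(BJ)/def2-SVP in the gas phase.

The top of the ladder needs a definition. The free energy of activation is the work needed to bring the reactant to the saddle point at fixed temperature and pressure, and it enters the rate of a step. The calculation arrives at a barrier of 31.0 kcal/mol in free energy (harmonic, 1 atm) above the reactant at its lowest located minimum at ωB97M-V/def2-TZVP//B3LYP-D3(BJ)/def2-SVP in the gas phase. Now the standard state. This rung stands at a barrier of 31.0 kcal/mol in free energy (harmonic, 1 M) above the reactant at its lowest located minimum at ωB97M-V/def2-TZVP//B3LYP-D3(BJ)/def2-SVP in the gas phase. Now the low modes. Their treatment leaves a barrier of 31.2 kcal/mol in free energy (low modes after Grimme, 1 atm) above the reactant at its lowest located minimum at ωB97M-V/def2-TZVP//B3LYP-D3(BJ)/def2-SVP in the gas phase. The final rung of the ladder is a barrier of 31.2 kcal/mol in free energy (low modes after Grimme, 1 M) above the reactant at its lowest located minimum at ωB97M-V/def2-TZVP//B3LYP-D3(BJ)/def2-SVP in the gas phase.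

There remains the question of where the step leads. The path carries a 12.2 kcal/mol reaction energy in electronic energy between the minima at the two ends of the path at ωB97M-V/def2-TZVP//B3LYP-D3(BJ)/def2-SVP in the gas phase. Beside it stands a -0.5 kcal/mol reaction energy in electronic energy between the minima at the two ends of the path at B3LYP-D3(BJ)/def2-SVP in the gas phase. The two sides of the equation stand apart by a 12.1 kcal/mol reaction energy in electronic energy between the separate, relaxed molecules of the two sides at ωB97M-V/def2-TZVP//B3LYP-D3(BJ)/def2-SVP in the gas phase. The blind forecast of 13.0 kcal/mol for the reaction energy in electronic energy between the separate, relaxed molecules of the two sides at ωB97M-V/def2-TZVP//B3LYP-D3(BJ)/def2-SVP in the gas phase lies 0.9 kcal/mol over the calculated value and counts as a hit.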